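`C=[C:3]1[O:9][CH2:2][O:7]1`

Notes to self, ring fragmentation. Two bonds have to break: C2-O7 breaks and C3-O9 breaks. No bond forms. What stays between the fragments' atoms changes as well: C2-O9 rises to a double bond, and C3-O7 rises to a double bond.

The reactant is `C=[C:3]1[O:9][CH2:2][O:7]1`. As drawn, it is a ring made of two carbons and two oxygens, with a methylene group attached outside the ring at C3 by a double bond. C2 is the methylene carbon in the ring, held between O9 and O7. Splitting along the two breaking bonds leaves C2 with O9 as `C=O`, and C3 with O7 and the outer methylene as `C=C=O`. Whole step: `C=[C:3]1[O:9][CH2:2][O:7]1>>[O:9]=[CH2:2].C=[C:3]=[O:7]`. At the saddle point the reacting atoms C2, O7, C3 and O9 form a ring of four atoms.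

The saddle point and the minima on both sides were optimised at B3LYP-D3(BJ)/def2-SVP in the gas phase; the other levels are single points on those structures.

Questions to keep in view. How high is the barrier at the level of the geometries? What does each of the other levels give for it, and how large is each shift? Where do the products end up relative to the reactant?

Convention for these notes: energies are given in electronic energy at B3LYP-D3(BJ)/def2-SVP in the gas phase, unless something else is named, and a barrier is counted from the minimum at the reactant end of the path.

For the climb out of the reactant minimum the calculation finds a barrier in electronic energy above the minimum at the reactant end of the path at B3LYP-D3(BJ)/def2-SVP in the gas phase that comes to 40.5 kcal/mol. The product side of the path comes with a reaction energy in electronic energy between the minima at the two ends of the path at B3LYP-D3(BJ)/def2-SVP in the gas phase that comes to -3.7 kcal/mol.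

Next, the level whose name differs by the missing dispersion term. The single points yield a barrier in electronic energy above the minimum at the reactant end of the path at B3LYP/def2-SVP//B3LYP-D3(BJ)/def2-SVP in the gas phase that comes to 40.9 kcal/mol. For the two ends of the path I note a reaction energy in electronic energy between the minima at the two ends of the path at B3LYP/def2-SVP//B3LYP-D3(BJ)/def2-SVP in the gas phase that comes to -3.8 kcal/mol. As for the shift, set against B3LYP-D3(BJ)/def2-SVP, B3LYP/def2-SVP//B3LYP-D3(BJ)/def2-SVP moves the barrier, counted from the minimum at the reactant end of the path, by 0.5 kcal/mol, which counts as about the same, both in electronic energy in the gas phase.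

Then the third level. Here the saddle point comes with a barrier in electronic energy above the minimum at the reactant end of the path at ωB97M-V/def2-TZVP//B3LYP-D3(BJ)/def2-SVP in the gas phase that comes to 46.2 kcal/mol. The fragmentation itself has a reaction energy in electronic energy between the minima at the two ends of the path at ωB97M-V/def2-TZVP//B3LYP-D3(BJ)/def2-SVP in the gas phase that comes to -1.0 kcal/mol. For the shift here, set against B3LYP-D3(BJ)/def2-SVP, ωB97M-V/def2-TZVP//B3LYP-D3(BJ)/def2-SVP raises the barrier, counted from the minimum at the reactant end of the path, by 5.8 kcal/mol, both in electronic energy in the gas phase.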